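`CC/[CH:6]=[N+:4](/C)[O-:8].CC(=O)O[CH:2]=[CH2:3]>>CC[C@@H:6]1[N:4](C)[O:8][CH2:3][C@@H:2]1OC(C)=O`

`CC/[CH:6]=[N+:4](/C)[O-:8].COC(=O)[CH:2]=[CH2:3]>>CC[C@H:6]1[N:4](C)[O:8][CH2:3][C@H:2]1C(=O)OC`

The two reactions drawn here belong to one class: read from left to right, each is a 1,3-dipolar cycloaddition of a nitrone to an alkene.

The single change between the two structures stands on C2 of the alkene: the acetoxy member carries an acetoxy group there, bound to C2 through its ester oxygen, and the methoxycarbonyl member carries a methoxycarbonyl group, bound to C2 through its carbonyl carbon. C2 is a reacting atom that gains a bond, and the changed group sits directly on it. C3, the other alkene carbon, is an unsubstituted methylene end in both members. The nitrone is the same molecule in both reactions: C6 bears an ethyl group and is double-bonded to N4, N4 bears a methyl group and a positive formal charge, and O8, bound to N4, bears a negative formal charge. In both reactions two bonds form, C6-C2 and O8-C3. C6-N4 drops to a single bond, and C2-C3 drops to a single bond. Each product is an isoxazolidine, a saturated five-membered ring without formal charges, running N4, O8, C3, C2, C6. It keeps the methyl group on N4 and the ethyl group on C6, and the changed group stands on C2, next to the ethyl-bearing carbon.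

All barriers here are electronic energies in the gas phase; the energies at both levels rest on the geometries optimised at B3LYP-D3(BJ)/def2-SVP; the zero of both barriers is the separated molecules; which barrier is the lower is said only for gaps over 1.0 kcal/mol.

The barriers at B3LYP-D3(BJ)/def2-SVP are 11.1 kcal/mol for the acetoxy member and 5.1 kcal/mol for the methoxycarbonyl member: the two lie 6.0 kcal/mol apart, and the methoxycarbonyl member has the lower barrier.

At ωB97M-V/def2-TZVP one finds a barrier of 16.2 kcal/mol for the acetoxy member and of 10.1 kcal/mol for the methoxycarbonyl member; the methoxycarbonyl member's is the lower by 6.1 kcal/mol.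

Set against B3LYP-D3(BJ)/def2-SVP, ωB97M-V/def2-TZVP moves the acetoxy member's barrier by +5.1 kcal/mol and the methoxycarbonyl member's by +5.0 kcal/mol: the gap (the methoxycarbonyl member's barrier less the acetoxy member's) goes from -6.0 kcal/mol to -6.1 kcal/mol and so moves by 0.1 kcal/mol.

With 340 pairs of 432 reactions of this class counted, a gap moves by 0.6 kcal/mol in the median where a barrier moves by 5.3 kcal/mol (sizes alone), and by 1.0 kcal/mol or less in eight pairs of ten; where the gap is called at B3LYP-D3(BJ)/def2-SVP, in 249 pairs, the order holds at ωB97M-V/def2-TZVP in 214, turns in 1 and is too close to call in 34; the class's count takes in this pair too.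

When a further pair of the class is taken up, what the gap is at B3LYP-D3(BJ)/def2-SVP serves as the estimate at ωB97M-V/def2-TZVP, and eight of ten stay within 1.0 kcal/mol of that; a single barrier is another matter: its median move, 5.3 kcal/mol, is at least twice the gap's, 0.6 kcal/mol; none of these numbers says how accurate either level is.

Worked on this pair: a move of 0.1 kcal/mol, within the allowance of 1.0 kcal/mol; and the order stands: the lower barrier is the methoxycarbonyl member's at B3LYP-D3(BJ)/def2-SVP and at ωB97M-V/def2-TZVP.

How often such an estimate holds was counted on some computed cases of the class; for further cases it may hold less often.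

The members are compared by their exo transition states, and the endo ones are left out.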